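`C[CH2:3][N:8]1[C@H](CO)[CH2:1]1`

Which bonds change when an aziridine with an ethyl group on nitrogen gives off a hydrogen molecule, and what barrier does the step carry in each of two calculations? On the ring nitrogen N8 sits the ethyl group, joined through C3, and next to N8 lie the ring methylene C1 and the ring carbon with the hydroxymethyl group: `C[CH2:3][N:8]1[C@H](CO)[CH2:1]1>>C[CH-:3][N+:8]1=[CH:1][C@H]1CO.[H][H]`. In this step a hydrogen-hydrogen bond forms, two carbon-hydrogen bonds break and a carbon-nitrogen single bond becomes a double bond; the steps of its class, steps that start from one molecule, taken from two public data sets and computed anew, all share this pattern of bonds between the same elements. For the class it counts which bonds change and which of them share an atom, nothing else in the molecule; no member has more than 7 non-hydrogen atoms. The reactant `C[CH2:3][N:8]1[CH2:1][C@H]1CO` is a neutral three-membered ring of one nitrogen and two carbons. The ethyl carbon C3 carries H3, a second hydrogen and the methyl group. The ring methylene C1 carries H1 and a second hydrogen. H3 and H1 thus stand on different carbons, and N8 links those two carbons. The third ring atom is a stereocentre with one hydrogen and the hydroxymethyl group. In the step C3-H3 breaks, C1-H1 breaks and H3-H1 forms, which gives the hydrogen molecule `[H][H]`. In the other product, `C[CH-:3][N+:8]1=[CH:1][C@H]1CO`, N8 bears a formal positive charge and a double bond to C1, which now carries one hydrogen, while C3 bears a formal negative charge, with one hydrogen and the methyl group. Geometries from B3LYP-D3(BJ)/def2-SVP; on them electronic energies in the gas phase, barriers from the minimum at the reactant end of the path. From B3LYP-D3(BJ)/def2-SVP to ωB97M-V/def2-TZVP this step's barrier goes from 84.0 kcal/mol to 92.3 kcal/mol: by +8.3 kcal/mol. Its class, 49 steps computed alike, has a median of +8.4 kcal/mol for that change, with eight of ten from +6.3 kcal/mol to +10.4 kcal/mol: this step lies inside that span. Take the barrier at B3LYP-D3(BJ)/def2-SVP of a next step computed alike and add the median of its class; the barrier at ωB97M-V/def2-TZVP should lie within 2.1 kcal/mol of that: of the steps counted, eight of ten or more bear that out. If nothing is added, this step's barrier at B3LYP-D3(BJ)/def2-SVP is 8.3 kcal/mol off the one at ωB97M-V/def2-TZVP; the class's median added gives a sum of 92.4 kcal/mol, 0.1 kcal/mol away: within the allowance. This step belongs to the 49 steps counted.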